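Start where the two partners still lie side by side as a complex, with every bond as drawn. One is `C=[N+]([O-])CC`, labelled `CC[N+:8](=[CH2:3])[O-:5]`. Its nitrogen N8 carries an ethyl group, a formal positive charge, a double bond to the methylene carbon C3 and a single bond to the negatively charged oxygen O5. The other is `CC#CBr`, labelled `C[C:2]#[C:4]Br`, an alkyne with a methyl group on C2 and bromine on C4.

The product is `CC[N:8]1[CH2:3][C:2](C)=[C:4](Br)[O:5]1`, a ring of five atoms in which N8, C3, C2, C4 and O5 follow one another round the circle. Reading the drawings side by side tells what has to happen. C3-C2 forms, and this joins the methylene end to the carbon that bears the methyl group. O5-C4 forms, and this puts the oxygen on the carbon that bears bromine. C3-N8 drops to a single bond. C2-C4 is a triple bond in the alkyne and is drawn as a double bond in the ring. The formal charges on N8 and O5 are gone in the product.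

The drawings leave several things open. Does the ring close in one go, or is there a stop on the way? Where along the path does the top of the hill lie? Which of the two new bonds has come further there? And how high is the hill?

To follow the path I need a yardstick for the bonds and one for the energy. For the bonds, the bond orders are of Wiberg's kind, in the IAO basis. For the energies, unless something else is named, an energy here is an electronic energy at B3LYP-D3(BJ)/def2-SVP in the gas phase, and a barrier is counted from the complex of the two partners.

The place to look at the reactant end is the pair of gaps that must close, from the methylene carbon to the methyl-bearing carbon and from the oxygen to the bromine-bearing carbon. In the calculation, at 3% of the stretch of the path in which the bonds change the electronic energy at B3LYP-D3(BJ)/def2-SVP in the gas phase is 6.8 kcal/mol above the complex of the two partners, with C3-C2 at 2.69 Å (bond order 0.06), O5-C4 at 2.50 Å (0.07).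

On the question of a stop on the way, the path has a single stage. As for the top of the hill, the transition state lies at 39% of the stretch of the path in which the bonds change, and judged by how far the bond changes have come, the transition state is early. Comparing the two new bonds at that spot, at the transition state, C3-C2 and O5-C4 are about equally far along.

Next comes the height. The computed path has a barrier of 14.4 kcal/mol in electronic energy above the complex of the two partners at B3LYP-D3(BJ)/def2-SVP in the gas phase. An energy taken on the same geometries with a second method yields a barrier of 17.8 kcal/mol in electronic energy above the complex of the two partners at ωB97M-V/def2-TZVP//B3LYP-D3(BJ)/def2-SVP in the gas phase.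

Beyond the top, the things to watch are again the two closing gaps, and on which side of the starting complex the energy now stands. On the product side, at 76% of the stretch of the path in which the bonds change the electronic energy at B3LYP-D3(BJ)/def2-SVP in the gas phase is 9.6 kcal/mol below the complex of the two partners, with C3-C2 at 1.74 Å (bond order 0.83), O5-C4 at 1.74 Å (0.74).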